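`CC(C)/[CH:7]=[S+:3]/[O-:1].CC(=O)[C:5](C)=[CH2:8]>>CC(=O)[C@:5]1(C)[O:1][S:3][C@@H:7](C(C)C)[CH2:8]1`

`CC(C)/[CH:7]=[S+:3]/[O-:1].C[C:5](C=O)=[CH2:8]>>CC(C)[C@H:7]1[S:3][O:1][C@:5](C)(C=O)[CH2:8]1`

The two reactions drawn here belong to one class: read from left to right, each is a 1,3-dipolar cycloaddition of a sulfine (a thiocarbonyl oxide) to an alkene.

Same in both: the sulfine, with an isopropyl group and a hydrogen on C7, C7 double-bonded to S3, and O1 on S3. S3 carries the formal plus charge and O1 the formal minus. The alkene skeleton is shared too: C8 is the bare methylene end, and C5, the other alkene carbon, bears a methyl group. Two bonds form in each reaction, C7-C8 and O1-C5. As drawn, C7-S3 drops to a single bond, and so does C8-C5. The one change sits on C5: the acetyl member has an acetyl group there, the formyl member a formyl group. So the group stands directly on an atom that gains a bond, namely the C5 end of the new O1-C5 bond. Its own carbonyl carbon and oxygen form no new bond. Products: each is an uncharged five-membered ring running O1, S3, C7, C8, C5 and back to O1. C7 keeps its isopropyl group and hydrogen, C8 is a ring methylene, and C5 holds the methyl group plus its member's acetyl or formyl group. C5 and C7 are both drawn as stereocentres.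

At 1.0 kcal/mol or less a gap counts as too close to call; the zero of both barriers is the separated molecules; the kind of energy and the medium stay the same throughout: electronic energy, in the gas phase; each structure is the one optimised at B3LYP-D3(BJ)/def2-SVP, whatever the level of its energy.

The acetyl member comes to a barrier of 12.5 kcal/mol at B3LYP/def2-SVP, the formyl member to one of 13.8 kcal/mol: the acetyl member has the lower barrier, by 1.3 kcal/mol.

For the acetyl member the barrier at B3LYP-D3(BJ)/def2-SVP is 2.1 kcal/mol, for the formyl member it is 3.9 kcal/mol; the acetyl member's is the lower by 1.8 kcal/mol.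

Set against B3LYP/def2-SVP, B3LYP-D3(BJ)/def2-SVP moves the acetyl member's barrier by -10.4 kcal/mol and the formyl member's by -9.9 kcal/mol; taken as the formyl member's barrier less the acetyl member's, the gap is +1.3 kcal/mol at B3LYP/def2-SVP and +1.8 kcal/mol at B3LYP-D3(BJ)/def2-SVP, a move of 0.5 kcal/mol.

With 436 pairs of 356 reactions of this class counted, 10.2 kcal/mol is the median size of a barrier's move and 0.6 kcal/mol that of a gap's; eight of ten gaps move by 1.1 kcal/mol or less; of the 280 pairs whose gap is called at B3LYP/def2-SVP, the order at B3LYP-D3(BJ)/def2-SVP is the same in 250, the reverse in none and too close to call in 30; this pair is one of those counted.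

With a further pair of the class in view, carry the gap over from B3LYP/def2-SVP to B3LYP-D3(BJ)/def2-SVP unchanged and allow 1.1 kcal/mol, which covers eight cases of ten; against a gap's 0.6 kcal/mol, a barrier's own median move is 10.2 kcal/mol: twice as much or more; these numbers leave aside how near either level comes to the truth.

With 0.5 kcal/mol, the move of this pair's gap lies within the allowance of 1.1 kcal/mol; the acetyl member has the lower barrier at B3LYP/def2-SVP and at B3LYP-D3(BJ)/def2-SVP alike: the order holds.

How often such an estimate holds was counted on some computed cases of the class; for further cases it may hold less often.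

Each member's transition state is the exo one; the endo paths are not compared here. Oxidised sulfur needs a larger basis than def2-SVP. The barriers are better taken from ωB97M-V/def2-TZVP, which on the same geometries gives 13.8 kcal/mol for the acetyl member and 15.7 kcal/mol for the formyl member.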